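`[H]/N=C(\C)[N:5](C)[O:8][CH2:2]C`

C2 is the methylene carbon of an ethyl group, O8 ties that group to N5, and N5 also bears a methyl group and the central carbon of an amidine unit: `[H]/N=C(\C)[N:5](C)[O:8][CH2:2]C>>[H]/N=C(\C)[N+:5](C)([O-:8])[CH2:2]C`. The class of this step gathers steps that start from one molecule, drawn from two public data sets and recomputed at one level, in each of which, as here, a carbon-nitrogen bond forms and a carbon-oxygen bond breaks. In the steps of one class the same bonds change and the same ones share an atom; the members have at most 10 non-hydrogen atoms.

That central carbon carries a methyl group of its own and a double bond to a nitrogen with one hydrogen on it. The reactant is a single neutral molecule with no formal charge on any atom. N5 has three single bonds, and O8 has two, one to N5 and one to C2. The three reacting atoms make an open chain as drawn, with O8 in the middle and no bond between C2 and N5. In this step C2-O8 breaks and C2-N5 forms, and both bonds share the carbon C2. The ethyl group therefore has a new partner, nitrogen in place of oxygen. In the product, N5 carries the ethyl group and a formal positive charge, and O8 is bonded to N5 alone and has a formal negative charge.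

The two barriers told here count from the minimum at the reactant end of the path; in this class one molecule passes through the saddle point; all at B3LYP-D3(BJ)/def2-SVP in the gas phase, the geometries and harmonic frequencies too. At absolute zero the vibrations still hold energy, the zero-point energy; its change up to the saddle point corrects the electronic barrier. This step has an electronic barrier of 75.1 kcal/mol; with zero-point energy it stands at 73.2 kcal/mol: a correction of -1.9 kcal/mol. The class is counted over 111 steps: their median correction is -1.9 kcal/mol, and four in five of them fall between -2.2 kcal/mol and -1.4 kcal/mol; the step told here lies inside that range. Taking 1.9 kcal/mol off the electronic barrier of each of these steps gave the one with zero-point energy to within 0.5 kcal/mol in at least four cases in five: the margin to keep. For this step the median correction gives 73.2 kcal/mol, the computed barrier 73.2 kcal/mol: a gap of 0.0 kcal/mol, inside the margin.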